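The forecaster could see the structures, the bonds that change, the level and the medium, and what was asked; it could see no number from the calculation. Anyone who reads schemes for a living starts from the same place, so here is the step as drawn: `CC(C)(C)[N:7]=[N+:1]=[N-:4].CO/[CH:5]=[CH:3]/C>>CO[C@@H:5]1[N:7](C(C)(C)C)[N:1]=[N:4][C@H:3]1C`.

The step drawn here, read from left to right, is a 1,3-dipolar cycloaddition of an azide to an alkene.

Partner A is `CC(C)(C)[N:7]=[N+:1]=[N-:4]`, which bears N1, N4 and N7, and partner B is `C/[CH:3]=[CH:5]/OC`, which bears C3 and C5. In the azide chain, N1 sits in the middle, N7 carries the tert-butyl group and N4 is the open end. On the alkene, C5 carries the methoxy group and C3 carries the methyl group. Two new bonds must form: N7-C5 and N4-C3. They close a ring of five atoms, made up of N7, N1, N4, C3 and C5. In the drawn product, C5-C3 drops to a single bond, and N7-N1 drops to a single bond.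

The forecaster reasoned that the filled orbital of the alkene would feed the empty orbital of the azide. It reasoned that the filled orbital should be largest on C3 and that the empty orbital should be largest on N4. The forecaster expected N7-C5 to be the longer of the two new bonds at the transition state because of the tert-butyl group on N7 and the methoxy group on C5. The forecaster expected a slow addition, and it thought the tert-butyl group should add some cost on the N7 side. The forecaster expected a central transition state, neither clearly early nor late.

Now to the calculation itself. The level is ωB97M-V/def2-TZVP//B3LYP-D3(BJ)/def2-SVP in the gas phase, the energies are given in electronic energy and a barrier is counted from the complex of the two partners, unless something else is named. For the height of the climb, the calculation has a barrier that comes to 25.0 kcal/mol in electronic energy above the complex of the two partners at ωB97M-V/def2-TZVP//B3LYP-D3(BJ)/def2-SVP in the gas phase. The blind forecast of 25.0 kcal/mol for the barrier in electronic energy above the complex of the two partners at ωB97M-V/def2-TZVP//B3LYP-D3(BJ)/def2-SVP in the gas phase was exactly right, which counts as a hit.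

Along the path the bonds change in one stage. A chemist also wants to know what the product is worth, and next comes a -27.2 kcal/mol reaction energy in electronic energy between the minima at the two ends of the path at ωB97M-V/def2-TZVP//B3LYP-D3(BJ)/def2-SVP in the gas phase.

What does it cost each partner to reach the top? The electronic distortion energy of partner B at B3LYP-D3(BJ)/def2-SVP in the gas phase, 8.5 kcal/mol, is smaller than that of partner A, 24.9 kcal/mol. The calculation also has an electronic interaction energy of -19.3 kcal/mol between the two distorted partners at the transition state at B3LYP-D3(BJ)/def2-SVP in the gas phase.

Then the orbitals of the two partners. The gap from the HOMO of partner A to the LUMO of partner B at B3LYP-D3(BJ)/def2-SVP, 8.0 eV, is larger than the gap from the HOMO of partner B to the LUMO of partner A at B3LYP-D3(BJ)/def2-SVP, 5.3 eV.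

Charge is the next thing to look at. By bond order is meant the Wiberg bond order in the IAO basis, by charge the IAO charge, at B3LYP-D3(BJ)/def2-SVP. On that count, partner B has given up 0.16 e of charge at the transition state, and partner A has taken up 0.16 e of charge at the transition state. On the alkene side, the calculation places C3 with a charge of -0.22 e at the reactant end of the path next to C3 with a charge of -0.18 e at the transition state. On the azide side, the pair to compare is N4 with a charge of -0.22 e at the reactant end of the path and N4 with a charge of -0.21 e at the transition state.

The two forming bonds come next. The optimised structure has an N7-C5 distance of 2.22 Å. The forecast of 2.35 Å for N7-C5 was 0.13 Å too long, which counts as a hit. At the other end of the azide, the structure has an N4-C3 distance of 2.08 Å. The forecast of 2.10 Å for N4-C3 was 0.02 Å too long, which counts as a hit. For scale, the product ring has an N7-C5 distance of 1.45 Å at the product end of the path and an N4-C3 distance of 1.49 Å.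

How far have the bonds come by the top of the climb? The saddle point shows an N7-C5 bond order of 0.27 at the transition state and an N4-C3 bond order of 0.40. The bonds already present in the partners show an N7-N1 bond order of 1.43, an N1-N4 bond order of 2.00 and a C5-C3 bond order of 1.44. N7-C5 has covered 28% of the way to its product bond order, and N4-C3 has covered 41% of the way to its product bond order. On average the two forming bonds stand at 34% of their change in bond order. The blind forecast that the transition state would be central does not hold: the transition state is early.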